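Which bonds change in the step `C[C@@H:8]1[O:6][CH:5]=[C:1]1C(=O)C(F)(F)F>>C/[CH:8]=[C:1](\C(=O)C(F)(F)F)[CH:5]=[O:6]`, and what margin belongs on the barrier of a further step of its class?

As drawn, from left to right, this step is a four-electron ring opening of a 2H-oxete.

The bond to be broken is O6-C8, and no bond has to be made between atoms that start unbonded. O6-C5 rises to a double bond, C1-C8 rises to a double bond, and C5-C1 drops to a single bond. In the reactant, C1, C5, O6 and C8 make up a four-membered ring with one oxygen atom. C8 is the stereocentre of the reactant and carries a methyl group and one hydrogen. O6 is the ring oxygen between C8 and C5. C5 carries one hydrogen and is doubly bonded to C1, which holds the trifluoroacetyl group. The product is an open chain with two carbonyl groups on C1: the trifluoroacetyl group and a formyl group, in which C5 is the carbonyl carbon and O6 the carbonyl oxygen. C8 is now an alkene carbon with its methyl group and hydrogen. Across the C1-C8 double bond, the methyl group stands cis to the trifluoroacetyl group and trans to the formyl group.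

Every barrier here is an electronic energy at B3LYP-D3(BJ)/def2-SVP; every barrier is taken from the reactant at its lowest located minimum; every structure stays as optimised in the gas phase; a solvent model changes the energy alone. From a conductor-like polarizable continuum model of acetonitrile to the SMD (solvation model based on density) continuum model of acetonitrile this step's barrier goes from 18.1 kcal/mol to 18.3 kcal/mol; the shift with the change of model is +0.2 kcal/mol. With 318 steps of this class counted, the same change of model shifts the barrier by +0.3 kcal/mol in the median, and by +0.1 kcal/mol to +0.5 kcal/mol in eight of ten; this step, itself counted, lies within that span. With a further step of the class in view, the class's rule gives that step's barrier in the SMD model of acetonitrile as the one in the conductor-like model of acetonitrile plus 0.3 kcal/mol; the margin that goes with the estimate is 0.2 kcal/mol, the span's greatest distance from the median; such a margin leaves each model's own error aside; more than half of the median shift is margin here (0.2 kcal/mol of 0.3 kcal/mol): the direction carries to a further step, the size much less so. Carried out on this step, the rule gives 18.1 kcal/mol plus 0.3 kcal/mol, that is 18.4 kcal/mol, while the SMD model of acetonitrile gives 18.3 kcal/mol; the two lie 0.1 kcal/mol apart, inside the margin; without the 0.3 kcal/mol of the rule the gap is 0.2 kcal/mol.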